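Start with the bonds that have to be made and broken, and read them off the labelled atoms of this reaction: `C[C:3]#[N+:1][O-:7].C[C:9](C)=[CH:4]C=O>>C[C:3]1=[N:1][O:7][C:9](C)(C)[C@@H:4]1C=O`. As drawn, from left to right, this step is a 1,3-dipolar cycloaddition of a nitrile oxide to an alkene.

What are the two molecules? On the left you have `C[C:3]#[N+:1][O-:7]`, the nitrile oxide. C3 carries a methyl group and a triple bond to N1. N1 carries the formal positive charge and a single bond to O7, and O7 carries the formal negative charge. The partner is `C[C:9](C)=[CH:4]C=O`, an unsaturated aldehyde. Its carbon-carbon double bond is C4-C9. C9 carries two methyl groups and no hydrogen. C4 carries one hydrogen and the aldehyde group. The carbon-oxygen double bond of that aldehyde group is the same on both sides of the arrow.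

Which atoms have to meet? You join the carbon end of the nitrile oxide, C3, to C4, and its oxygen end, O7, to C9. Two bonds form: C3-C4 and O7-C9. And what has to give way? C3-N1 drops to a double bond, and C4-C9 drops to a single bond. Does anything leave? Nothing does: every atom of both molecules is still there on the right.

At the saddle point the reacting atoms form a ring of five atoms, and the aldehyde's carbonyl group there is s-trans to the reacting C4-C9 double bond.

What is new in the product, `C[C:3]1=[N:1][O:7][C:9](C)(C)[C@@H:4]1C=O`? A ring of five atoms has closed, running C3, N1, O7, C9, C4, and the formal charges are gone. C4 now bears C3, its hydrogen and the aldehyde group, and it is a stereocentre as drawn. C9 now bears O7 beside its two methyl groups.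

Both barriers count from the separated molecules, at B3LYP-D3(BJ)/def2-SVP, with geometries and harmonic frequencies of that level, as ideal gases at 298.15 K and 1 atm each; in this class two molecules meet at the saddle point. A Gibbs free energy of activation adds to the electronic barrier the changes in zero-point energy, thermal enthalpy and, times minus the temperature, entropy. The barrier goes from 6.6 kcal/mol in electronic energy to 19.9 kcal/mol in free energy: by +13.3 kcal/mol. By itself the entropy term is +13.1 kcal/mol: two molecules that moved freely are one unit at the saddle point, and that motion is now vibration. 1,460 reactions of the class are counted: their median correction is +13.2 kcal/mol, and four of five run from +11.6 kcal/mol to +14.5 kcal/mol; here it lies inside that range. For a further reaction of the class: its electronic barrier plus 13.2 kcal/mol, margin 1.6 kcal/mol: enough in at least four of five counted reactions. Here: 6.6 kcal/mol plus 13.2 kcal/mol makes 19.8 kcal/mol, against 19.9 kcal/mol computed: 0.1 kcal/mol apart, inside the margin.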